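Which groups sit on or next to the reacting atoms in `CO[c:6]1[cH:5][cH:3]o[cH:9]1.c1coc([CH:1]=[O:8])n1>>CO[C:6]1=[CH:5][C@@H:3]2O[C@H:9]1[C@@H:1](c1ncco1)[O:8]2`? In the first molecule, C3 and C9 are the two ring carbons bonded to the ring oxygen. The methoxy group stands on C6, the neighbour of C9, while C5, the neighbour of C3, carries a hydrogen. In the second molecule, C1 is the aldehyde carbon: it bears O8, a hydrogen and a five-membered ring holding both nitrogen and oxygen.

Which bonds must change? Two bonds form, C9-C1 and C3-O8. C1-O8 drops to a single bond. C9-C6 drops to a single bond, and so does C5-C3. C6-C5 rises to a double bond, and this bond carries the methoxy end of the product's new bridged skeleton. As drawn, from left to right, this step is a hetero-Diels-Alder reaction of a diene with a heterodienophile.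

What shape does the calculation find for the saddle point? It is exo, and its reacting atoms form a six-membered ring. This saddle point and the minima on both sides were optimised at B3LYP-D3(BJ)/def2-SVP.

How high is the barrier on these structures, at the level of their own optimisation? Unless the sentence names something else, read every energy as electronic energy at B3LYP-D3(BJ)/def2-SVP in the gas phase and every barrier as measured from the separated molecules. The step has a barrier of 18.4 kcal/mol in electronic energy above the separated molecules at B3LYP-D3(BJ)/def2-SVP in the gas phase. It comes with a reaction energy that comes to 1.5 kcal/mol in electronic energy between the separate, relaxed molecules of the two sides at B3LYP-D3(BJ)/def2-SVP in the gas phase.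

What do the same structures give once the dispersion term is taken away? A single point yields a barrier of 25.1 kcal/mol in electronic energy above the separated molecules at B3LYP/def2-SVP//B3LYP-D3(BJ)/def2-SVP in the gas phase. The two sides stand at a reaction energy that comes to 7.5 kcal/mol in electronic energy between the separate, relaxed molecules of the two sides at B3LYP/def2-SVP//B3LYP-D3(BJ)/def2-SVP in the gas phase. At B3LYP-D3(BJ)/def2-SVP, in electronic energy, the D3(BJ) dispersion term lowers the barrier, counted from the separated molecules, by 6.7 kcal/mol.

And with another functional and another basis set, on these same structures? A further single point yields a barrier of 17.6 kcal/mol in electronic energy above the separated molecules at ωB97M-V/def2-TZVP//B3LYP-D3(BJ)/def2-SVP in the gas phase. For the two sides it yields a reaction energy that comes to -4.7 kcal/mol in electronic energy between the separate, relaxed molecules of the two sides at ωB97M-V/def2-TZVP//B3LYP-D3(BJ)/def2-SVP in the gas phase. Going from B3LYP-D3(BJ)/def2-SVP to ωB97M-V/def2-TZVP//B3LYP-D3(BJ)/def2-SVP, in electronic energy in the gas phase, moves the barrier, counted from the separated molecules, by 0.8 kcal/mol: the two values count as about the same.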